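The reactant end of the path holds two partners, each with the bonds it is drawn with. With labels on the reacting atoms, the step runs `COC(=O)C[C:5]#[N+:7][S-:3].c1cc([CH:6]=[CH2:8])cs1>>COC(=O)C[C:5]1=[N:7][S:3][CH2:8][C@H:6]1c1ccsc1`.

Start with the left-hand partner. C5 is triply bonded to N7, and N7 is bonded to S3. N7 carries a positive formal charge and S3 a negative one. C5 also bears a methylene group, and that methylene group is joined to the methyl ester. In the other partner, C6 and C8 are the two carbons of the vinyl group. C6 bears the thiophene ring, and C8 is the methylene end.

The step drawn here, read from left to right, is a 1,3-dipolar cycloaddition of a nitrile sulfide to an alkene.

The drawing says which bonds must change. Two bonds form, C5-C6 and S3-C8. C6-C8 drops to a single bond. C5-N7 is drawn triple on the left and double on the right. The product carries a new five-membered ring beside the thiophene ring. Going round the new ring, the atoms are C5, N7, S3, C8 and C6. The formal charges of the left-hand partner are gone from the product as drawn. The thiophene ring stays on C6, and the side chain with the ester stays on C5.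

The path itself comes next, and its numbers need two conventions. Throughout, barriers are counted from the complex of the two partners; unless something else is named they are given in electronic energy, in the gas phase, at B3LYP-D3(BJ)/def2-SVP. Likewise, the charges are IAO charges and the bond orders are of Wiberg's kind, in the IAO basis.

The two distances to read are C5-C6 and S3-C8. 24% into the stretch of the path in which the bonds change, the electronic energy at B3LYP-D3(BJ)/def2-SVP in the gas phase stands at 10.9 kcal/mol above the complex of the two partners; C5-C6 is 2.44 Å long (bond order 0.13), S3-C8 is 2.77 Å long (0.16).

Where does the transition state lie? The transition state lies at 40% of the stretch of the path in which the bonds change. Judged by how far the bond changes have come, the transition state is early.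

What lengths do C5-C6 and S3-C8 have at the transition state? 40% into the stretch of the path in which the bonds change, the electronic energy at B3LYP-D3(BJ)/def2-SVP in the gas phase stands at 12.7 kcal/mol above the complex of the two partners; C5-C6 is 2.24 Å long (bond order 0.28), S3-C8 is 2.65 Å long (0.30).

How high is the barrier? The calculation gives a barrier in electronic energy above the complex of the two partners at B3LYP-D3(BJ)/def2-SVP in the gas phase that comes to 12.7 kcal/mol. Beside it stands a barrier in electronic energy above the complex of the two partners at ωB97M-V/def2-TZVP//B3LYP-D3(BJ)/def2-SVP in the gas phase that comes to 15.0 kcal/mol.

Along the path the bonds change in one stage.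

Now to the far side of the barrier, with the same two bonds, C5-C6 and S3-C8, in view. 96% into the stretch of the path in which the bonds change, the electronic energy at B3LYP-D3(BJ)/def2-SVP in the gas phase stands at 21.0 kcal/mol below the complex of the two partners; C5-C6 is 1.59 Å long (bond order 0.92), S3-C8 is 2.13 Å long (0.88).

At 96% of that stretch the path is not yet at its end: the energy there lies 12.3 kcal/mol above the minimum at the product end of the path. For the whole step the calculation finds a reaction energy in electronic energy between the minima at the two ends of the path at B3LYP-D3(BJ)/def2-SVP in the gas phase that comes to -33.3 kcal/mol. For steps of this kind the more reliable ωB97M-V/def2-TZVP puts the reaction energy about 10 kcal/mol lower than B3LYP-D3(BJ)/def2-SVP does, which would make it about -43 kcal/mol for this step.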